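`c1ccc([C:6]#[N+:8][S-:9])cc1.C/[CH:7]=[CH:5]/C=O`

The bonds to make are C6-C7 and S9-C5, in `c1ccc([C:6]#[N+:8][S-:9])cc1.C/[CH:7]=[CH:5]/C=O>>C[C@H:7]1[C:6](c2ccccc2)=[N:8][S:9][C@@H:5]1C=O`. Read the scheme atom by atom. On the left, the phenyl group carries C6, C6 is joined to N8, and N8 carries S9. The formal positive charge stands on N8 and the formal negative charge on S9. On the right, C6-N8 is drawn as a double bond, where the left side draws it triple. In the other partner, C7 carries the methyl group and C5 carries the aldehyde group, and C7-C5 drops to a single bond. The atoms of C7-C5 stay joined, and so do those of C6-N8, so a ring closes through C7, C6, N8, S9 and C5.

As drawn, from left to right, this step is a 1,3-dipolar cycloaddition of a nitrile sulfide to an alkene.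

The transition state has the s-cis shape, with the oxygen of the carbonyl group on C5 on the same side of its bond to C5 as C7-C5.

Before I plan anything around this step, I want one number from it. How high is the barrier of this saddle point? Counted from what: the two molecules apart, or the two already gathered in a complex? And how far does the figure move when the method of calculation changes while the structures stay put?

Unless something else is named, an energy here is an electronic energy at ωB97M-V/def2-TZVP on geometries from B3LYP-D3(BJ)/def2-SVP in the gas phase and a barrier is counted from the separated molecules. On that footing the saddle point carries a barrier that comes to 7.4 kcal/mol in electronic energy above the separated molecules at ωB97M-V/def2-TZVP//B3LYP-D3(BJ)/def2-SVP in the gas phase.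

Now change the starting point and leave the saddle point alone. The two partners also form a complex at the reactant end of the path, and that minimum is a starting point of its own. From there the calculation reaches a barrier that comes to 14.5 kcal/mol in electronic energy above the complex of the two partners at ωB97M-V/def2-TZVP//B3LYP-D3(BJ)/def2-SVP in the gas phase. Both figures describe the same saddle point.

The distance between the two zeros can also be read at the method that produced the structures. Counted from the complex of the two partners the barrier in electronic energy at B3LYP-D3(BJ)/def2-SVP in the gas phase is 9.8 kcal/mol higher than counted from the separated molecules. One caution: in a basis of this size each partner borrows the other's basis functions once the two are close, which lowers the complex and the transition state by a few kcal/mol against the separated molecules (basis-set superposition).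

Next, the method. The saddle point and the minima on both sides stay exactly as they are, and the energy calculation alone changes. What does each method give?

Keeping the structures of the saddle point and of the minima on both sides as B3LYP-D3(BJ)/def2-SVP gave them, the barrier in electronic energy above the separated molecules in the gas phase is 2.9 kcal/mol at B3LYP-D3(BJ)/def2-SVP, 6.5 kcal/mol at B3LYP-D3(BJ)/def2-TZVP, 7.4 kcal/mol at M06-2X/6-31G(d), 6.5 kcal/mol at ωB97X-D/def2-SVP and 7.4 kcal/mol at ωB97M-V/def2-TZVP.

Each of these can also be read as a shift against the method that made the geometries. Going from B3LYP-D3(BJ)/def2-SVP to B3LYP-D3(BJ)/def2-TZVP//B3LYP-D3(BJ)/def2-SVP, in electronic energy in the gas phase, raises the barrier, counted from the separated molecules, by 3.6 kcal/mol. In the same way, going from B3LYP-D3(BJ)/def2-SVP to ωB97X-D/def2-SVP//B3LYP-D3(BJ)/def2-SVP, in electronic energy in the gas phase, raises the barrier, counted from the separated molecules, by 3.6 kcal/mol. Likewise, going from B3LYP-D3(BJ)/def2-SVP to M06-2X/6-31G(d)//B3LYP-D3(BJ)/def2-SVP, in electronic energy in the gas phase, raises the barrier, counted from the separated molecules, by 4.5 kcal/mol.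

Where does the step lead? The step shows a reaction energy of -29.9 kcal/mol in electronic energy between the minima at the two ends of the path at B3LYP-D3(BJ)/def2-SVP in the gas phase. The step has a reaction energy of -41.1 kcal/mol in electronic energy between the minima at the two ends of the path at ωB97M-V/def2-TZVP//B3LYP-D3(BJ)/def2-SVP in the gas phase.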